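`[H]/N=[C:6](\[O:5][C:4]#N)[O:9]C`

Three groups sit on C6 in the step `[H]/N=[C:6](\[O:5][C:4]#N)[O:9]C>>C[O:9][C:4]#N.N=[C:6]=[O:5]`: an imine nitrogen with its hydrogen, joined to C6 by a double bond; the oxygen O5; and the oxygen O9. O5 carries a cyano group, whose carbon is C4, and O9 carries a methyl group. By its class are meant the steps of two public data sets, computed anew, that share its pattern of bonds formed, broken and changed in order between the same elements.

Every neighbour of C6 is a heteroatom, and no other carbon is bonded to it. The two oxygens each stand between two carbons: O5 between C6 and C4, O9 between C6 and the methyl carbon. C4 has O5 as its one single-bonded neighbour, and its triple bond goes to the cyano nitrogen. No formal charge is drawn on any atom of the reactant or of the two products.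

One molecule enters this step and two leave it. The cyano group changes oxygen: O5-C4 breaks and O9-C4 forms. In the same step C6-O9 breaks, and C6-O5 rises to a double bond. At the saddle point the reacting atoms C4, O5, C6 and O9 form a ring of four atoms.

The rest stands unchanged as drawn: the methyl group stays on O9, the imine nitrogen and its hydrogen stay on C6, and C4 keeps its triple bond to nitrogen. The new molecules are methyl cyanate `C[O:9][C:4]#N`, in which O9 now bears the cyano group, and isocyanic acid `N=[C:6]=[O:5]`, in which C6 bears two double bonds, one to nitrogen and one to O5. The step takes no second reagent: every atom of the reactant ends up in one of these two molecules.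

Counted from the minimum at the reactant end of the path: electronic energies, gas phase, geometries from B3LYP-D3(BJ)/def2-SVP throughout. This step's barrier is 60.5 kcal/mol at M06-2X/def2-TZVP and 57.8 kcal/mol at ωB97M-V/def2-TZVP: it moves by -2.7 kcal/mol. Its class, 112 steps computed alike, has a median of -3.6 kcal/mol for that change, with eight of ten from -5.0 kcal/mol to -2.8 kcal/mol: this step lies over the upper end of that span. In eight of ten or more of these steps the class's median, added to the barrier at M06-2X/def2-TZVP, gave the barrier at ωB97M-V/def2-TZVP to within 1.4 kcal/mol: on a next step of the class computed alike allow for that much. On this step itself 60.5 kcal/mol with the median added gives 56.9 kcal/mol, 0.9 kcal/mol from the 57.8 kcal/mol at ωB97M-V/def2-TZVP: within that allowance; the allowance is the longer of the span's two sides, so a step beyond the span's nearer end can still lie within the allowance; with nothing added the two barriers lie 2.7 kcal/mol apart; this step is one of the 112 steps counted.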